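What barrier and what transition state belong to the step `F[C:8]([CH:2]=[CH2:9])=[CH2:4].FC(F)[CH:1]=[O:5]>>FC(F)[C@H:1]1[CH2:9][CH:2]=[C:8](F)[CH2:4][O:5]1`?

The forecaster reasoned that the difluoromethyl group on C1 would make this carbonyl carbon very electron-poor. The step drawn here, read from left to right, is a hetero-Diels-Alder reaction of a diene with a heterodienophile. Partner A is `[CH2:9]=[CH:2][C:8](=[CH2:4])F`, which bears C2, C4, C8 and C9, and partner B is `[O:5]=[CH:1]C(F)F`, which bears C1 and O5.

The structures as drawn show the following. C4 is the methylene end on C8, C9 is the methylene end on C2, and O5 is the carbonyl oxygen on C1. Two bonds form, C9-C1 and C4-O5, and the product holds a six-membered ring of C1, C9, C2, C8, C4 and O5. C1-O5 drops to a single bond, C9-C2 drops to a single bond and C8-C4 drops to a single bond, while C2-C8 rises to a double bond. The fluorine stays on C8, and the difluoromethyl group stays on C1.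

The forecaster expected C1 to pull the diene end C9 in strongly. It reasoned that the fluorine on C8 should polarize partner A and leave C9 nucleophilic, which is probably mistaken, since fluorine as a π donor should make C4 the more nucleophilic end. It thought that the lone pairs of O5 would engage late. The forecaster expected a short C9-C1 contact and a long C4-O5 contact at the transition state. The forecaster concluded that this transition state would be early because the ring would be far from closed. The forecaster reasoned that the electron-poor carbonyl should lower the barrier, and that the fluorine on the diene should not deactivate it much.

Turning to the calculation: the path runs in one stage. The transition state found is the exo one, and its reacting atoms form a ring of six atoms.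

In the optimised structure of that saddle point, the new carbon-carbon contact shows a C9-C1 distance of 2.06 Å at the transition state. The forecast of 2.05 Å for C9-C1 proved 0.01 Å too short, which counts as a hit. The closed ring has a C9-C1 distance of 1.53 Å at the product end of the path.

The carbon-oxygen contact at the saddle point shows a C4-O5 distance of 2.07 Å at the transition state. The forecast of 2.55 Å for C4-O5 proved 0.48 Å too long. The ring as closed carries a C4-O5 distance of 1.42 Å at the product end of the path.

How far have the bonds come at this point? By bond order is meant the Wiberg bond order in the IAO basis, by charge the IAO charge, at B3LYP-D3(BJ)/def2-SVP. The two forming bonds stand at a bond order of 0.46 for C9-C1 at the transition state and a bond order of 0.34 for C4-O5. C9-C1 stands at 46% of its change in bond order, and C4-O5 stands at 35% of its change in bond order. The two forming bonds have made 40% of their change in bond order on average, with a synchronicity of 0.86 at the transition state. The blind forecast that the transition state would be early does not hold: the saddle point is central.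

In the diene frame, the optimised geometry carries a bond order of 1.37 for C2-C8 at the transition state, a bond order of 1.42 for C9-C2 and a bond order of 1.44 for C8-C4. The carbonyl bond of partner B stands at a bond order of 1.46 for C1-O5.

Charge passes between the two molecules at this point: partner A has given up 0.24 e of charge at the transition state, and partner B has taken up 0.24 e of charge at the transition state. On the oxygen end, the calculation sets O5 with a charge of -0.33 e at the reactant end of the path beside O5 with a charge of -0.43 e at the transition state. For the methylene end that meets it, the same comparison sets C4 with a charge of -0.33 e at the reactant end of the path beside C4 with a charge of -0.17 e at the transition state.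

The frontier orbitals come next, with the HOMO of partner A at -6.6 eV at B3LYP-D3(BJ)/def2-SVP and the LUMO of partner B at -1.9 eV at B3LYP-D3(BJ)/def2-SVP. The gap from the HOMO of partner A to the LUMO of partner B at B3LYP-D3(BJ)/def2-SVP, 4.8 eV, is smaller than the gap from the HOMO of partner B to the LUMO of partner A at B3LYP-D3(BJ)/def2-SVP, 6.5 eV.

What remains is the energy of the step. Unless something else is named, an energy here is an electronic energy at B3LYP-D3(BJ)/def2-TZVP on geometries from B3LYP-D3(BJ)/def2-SVP in the gas phase and a barrier is counted from the separated molecules. The step as a whole comes out with a reaction energy of -24.9 kcal/mol in electronic energy between the separate, relaxed molecules of the two sides at B3LYP-D3(BJ)/def2-TZVP//B3LYP-D3(BJ)/def2-SVP in the gas phase. For the climb to the transition state, the calculation arrives at a barrier that comes to 20.9 kcal/mol in electronic energy above the separated molecules at B3LYP-D3(BJ)/def2-TZVP//B3LYP-D3(BJ)/def2-SVP in the gas phase. The blind forecast of 21.0 kcal/mol for the barrier in electronic energy above the separated molecules at B3LYP-D3(BJ)/def2-TZVP//B3LYP-D3(BJ)/def2-SVP in the gas phase proved 0.1 kcal/mol too high, which counts as a hit. B3LYP-D3(BJ)/def2-TZVP puts this step's reaction energy too high: on the same geometries ωB97M-V/def2-TZVP gives -32.2 kcal/mol.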